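In `C[N+:8]([C-:1](C1CCC1)[CH:5]=[CH2:3])=[CH2:9]>>C[N:8]1[C:1](C2CCC2)=[CH:5][CH2:3][CH2:9]1`, C9-C3 has to form, joining the two methylene ends of the chain, while N8-C9 drops to a single bond, C5-C3 drops to a single bond and C1-C5 rises to a double bond, all in the same step. No bond breaks outright. The reactant carries two formal charges on neighbouring atoms: N8 is positive and C1 is negative. N8 bears a methyl group and is drawn double-bonded to C9, a methylene end. C1 bears a cyclobutyl group, a ring of four carbons, and is joined to the vinyl group, in which C5 is the inner carbon, with one hydrogen, and C3 the outer methylene carbon. Read from one end to the other, the reacting chain runs C9, N8, C1, C5, C3. The product is a neutral molecule with a new ring of five atoms, four carbons and one nitrogen. That ring runs from N8 through C1, C5, C3 and C9 and back to N8, and C3 and C9 are now saturated methylene carbons.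

This reaction's class has a card (a summary in numbers, counted over reactions of one class), which rests on 39 reactions of our own computing; each is, as drawn, a 1,5-electrocyclisation of a C-vinyl azomethine ylide; these reactions all start from an N-methyl azomethine ylide with a CH2 end and with a vinyl group and a second group on its other carbon. At ωB97M-V/def2-TZVP//B3LYP-D3(BJ)/def2-SVP in the gas phase, all energies are electronic; a barrier counts from the minimum at the reactant end of the path. The card's barriers have a median of 7.2 kcal/mol; eight of ten lie between 6.1 kcal/mol and 8.2 kcal/mol. As an estimate for a member left out, the median of the others has a mean absolute error of 0.7 kcal/mol; for 97% of the members it lies within two kcal/mol. The other members' median gives this reaction 7.2 kcal/mol. The calculation on this reaction itself puts the barrier at 6.2 kcal/mol. This barrier lies at the lower edge of the span in which eight of ten of the card's barriers lie, within 0.1 kcal/mol of that end. Estimate and calculation lie 1.0 kcal/mol apart, the estimate too high; on the mean the card errs by 0.7 kcal/mol, so this miss is the larger. At the saddle point, for C9-C3 eight of ten of the card's reactions have 2.44 Å to 2.48 Å, the card estimates 2.45 Å, and the calculation gives 2.45 Å.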